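`N#C[C:5]1=[C:11](C#N)[C@@:8]2(c3ccncc3)[CH:7]=[CH:10][C@@H:3]1[CH2:4][CH2:6]2`

In the reactant, C8 is a quaternary carbon. It carries a pyridyl group and is bonded to C7, to C6 and to C11, and C11 bears a cyano group. C3 is a methine carbon bonded to C10, to C4 and to C5, and C5 bears the second cyano group. C5 and C11 are joined by a double bond, as are C7 and C10. C4 and C6 form a two-carbon bridge with no substituent. The step under discussion is `N#C[C:5]1=[C:11](C#N)[C@@:8]2(c3ccncc3)[CH:7]=[CH:10][C@@H:3]1[CH2:4][CH2:6]2>>N#C[c:5]1[c:11](C#N)[c:8](-c2ccncc2)[cH:7][cH:10][cH:3]1.[CH2:4]=[CH2:6]`. The step drawn here, read from left to right, is a retro-Diels-Alder loss of an alkene from a bicyclooctadiene to an arene. Two bonds break, C8-C6 and C3-C4, and the bridge leaves as `C=C`. The six carbons left behind make up the ring of the arene `N#Cc1cccc(-c2ccncc2)c1C#N`.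

The forecaster reasoned that trading two sigma bonds for a pi bond and a new arene ring would give a large driving force. That driving force should lower the barrier, and the forecaster inferred a single value for it. The two breaking bonds were not expected to behave alike. It expected partial charge or radical character at C8 to spread into the pyridyl ring and toward C11 (mistakenly for C11, the middle carbon of an allyl unit, as that share would fall on C5), so C8-C6 should loosen before C3-C4. Breaking one bond alone would leave a diradical, so the forecaster expected a single stage with one transition state and no intermediate. The bridge bonds would have to stretch before the new ring formed, and the driving force should keep the transition state from lying toward the product, so the forecaster expected a central transition state.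

For the energies that follow, barriers are counted from the minimum at the reactant end of the path; unless something else is named they are given in electronic energy, in the gas phase, at B3LYP-D3(BJ)/def2-SVP. Bond orders are Wiberg bond orders in the IAO basis and charges are IAO charges.

For the bonds C8-C6 and C3-C4, 27% into the stretch of the path in which the bonds change, the electronic energy at B3LYP-D3(BJ)/def2-SVP in the gas phase stands at 22.8 kcal/mol above the minimum at the reactant end of the path; C8-C6 is 2.03 Å long (bond order 0.64), C3-C4 is 1.81 Å long (0.76).

How high is the climb? The calculation gives a barrier in electronic energy above the minimum at the reactant end of the path at B3LYP-D3(BJ)/def2-SVP in the gas phase that comes to 28.4 kcal/mol, alongside a barrier in electronic energy above the minimum at the reactant end of the path at ωB97M-V/def2-TZVP//B3LYP-D3(BJ)/def2-SVP in the gas phase that comes to 35.3 kcal/mol. The blind forecast of 30.0 kcal/mol for the barrier in electronic energy above the minimum at the reactant end of the path at B3LYP-D3(BJ)/def2-SVP in the gas phase came out 1.6 kcal/mol too high, which counts as a hit.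

Where on the path does the saddle point stand? The transition state lies at 46% of the stretch of the path in which the bonds change. On its position, the blind forecast that the transition state would be central holds: judged by how far the bond changes have come, the transition state is central.

How are the changes of the two breaking bonds spaced along the path? C8-C6 reaches half of its change at 42% of the stretch of the path in which the bonds change, and C3-C4 reaches half of its change at 48% of that stretch. As for the sequence, the blind forecast that C8-C6 would change before C3-C4 along the path has the numbers leaning its way: they put C8-C6 ahead, though not by enough on every measure for a firm call. The forecast that the path would run in one stage holds: along the path the bonds change in one stage.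

Then, for C8-C6 and C3-C4 once more, 97% into the stretch of the path in which the bonds change, the electronic energy at B3LYP-D3(BJ)/def2-SVP in the gas phase stands at 9.2 kcal/mol above the minimum at the reactant end of the path; C8-C6 is 2.63 Å long (bond order 0.05), C3-C4 is 2.59 Å long (0.06). At 97% of that stretch the path is not yet at its end: the energy there lies 14.0 kcal/mol above the minimum at the product end of the path. The step as a whole has a -4.8 kcal/mol reaction energy in electronic energy between the minima at the two ends of the path at B3LYP-D3(BJ)/def2-SVP in the gas phase.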